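`C[C:2]([CH3:4])=[C:6](C)/[CH:7]=[N:5]/c1cccc(C#N)c1`

N5 carries a phenyl ring with a cyano group on it, and C7, the imine carbon beside it, carries one hydrogen. C6 bears a methyl group. C2 bears two methyl groups, and one of them is C4, which holds the hydrogen H4. The step as drawn is `C[C:2]([CH3:4])=[C:6](C)/[CH:7]=[N:5]/c1cccc(C#N)c1>>C[C:2](=[CH2:4])/[C:6](C)=[CH:7]\[NH:5]c1cccc(C#N)c1`.

Which bonds change? H4-C4 breaks and H4-N5 forms. Along the chain, C4-C2 rises to a double bond, C2-C6 drops to a single bond, C6-C7 rises to a double bond and C7-N5 drops to a single bond.

The step drawn here, read from left to right, is a [1,5] sigmatropic shift of hydrogen from a methyl group, cis to the imine carbon and facing the lone pair of nitrogen, to the nitrogen of a 1-azadiene, giving a dienamine.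

How high should the climb be? The forecaster expected a nitrogen terminus to make the barrier lower than on an all-carbon chain. It expected the cyano-bearing aryl ring to make N5 a poorer hydrogen acceptor and to take back part of that gain.

And where should the step end? The forecaster expected a strong N-H bond and a conjugated chain from the aryl ring to the new methylene end to favour the product. It expected the loss of the carbon-nitrogen double bond to cost energy. It expected the same of trading a tetrasubstituted carbon-carbon double bond for a terminal one. On balance the step should be uphill.

What does the saddle point cost? Throughout, energies are given in electronic energy at ωB97M-V/def2-TZVP//B3LYP-D3(BJ)/def2-SVP in the gas phase and a barrier is counted from the reactant at its lowest located minimum, unless something else is named. For this hydrogen shift the calculation gives a 28.2 kcal/mol barrier above the reactant at its lowest located minimum, in electronic energy at ωB97M-V/def2-TZVP//B3LYP-D3(BJ)/def2-SVP in the gas phase. The blind forecast of 33.0 kcal/mol for the barrier in electronic energy above the reactant at its lowest located minimum at ωB97M-V/def2-TZVP//B3LYP-D3(BJ)/def2-SVP in the gas phase lies 4.8 kcal/mol over the calculated value.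

From where is the climb counted? The path has its own minimum at the reactant end, and counting from there yields a 28.2 kcal/mol barrier above the minimum at the reactant end of the path, in electronic energy at ωB97M-V/def2-TZVP//B3LYP-D3(BJ)/def2-SVP in the gas phase.

What happens on other levels of theory? Keeping the structures of the saddle point and of the minima on both sides as B3LYP-D3(BJ)/def2-SVP gave them, the barrier in electronic energy above the reactant at its lowest located minimum in the gas phase is 23.7 kcal/mol at B3LYP-D3(BJ)/def2-SVP, 25.6 kcal/mol at B3LYP-D3(BJ)/def2-TZVP, 29.4 kcal/mol at M06-2X/6-31G(d), 27.2 kcal/mol at ωB97X-D/def2-TZVP and 28.2 kcal/mol at ωB97M-V/def2-TZVP. Each of these can be read against the level that supplied the geometries. In one comparison, with B3LYP-D3(BJ)/def2-SVP as the reference, B3LYP-D3(BJ)/def2-TZVP//B3LYP-D3(BJ)/def2-SVP gives a barrier, counted from the reactant at its lowest located minimum, that is 1.9 kcal/mol higher, in electronic energy in the gas phase. In a second, with B3LYP-D3(BJ)/def2-SVP as the reference, ωB97X-D/def2-TZVP//B3LYP-D3(BJ)/def2-SVP gives a barrier, counted from the reactant at its lowest located minimum, that is 3.5 kcal/mol higher, in electronic energy in the gas phase. In a third, with B3LYP-D3(BJ)/def2-SVP as the reference, M06-2X/6-31G(d)//B3LYP-D3(BJ)/def2-SVP gives a barrier, counted from the reactant at its lowest located minimum, that is 5.7 kcal/mol higher, in electronic energy in the gas phase.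

Does a surrounding continuum change the climb? Going from the gas phase to a conductor-like polarizable continuum model of acetonitrile at B3LYP-D3(BJ)/def2-SVP, in electronic energy, moves the barrier, counted from the reactant at its lowest located minimum, by 0.1 kcal/mol: the two values count as about the same. Next, going from the gas phase to the SMD (solvation model based on density) continuum model of acetonitrile at B3LYP-D3(BJ)/def2-SVP, in electronic energy, moves the barrier, counted from the reactant at its lowest located minimum, by 0.3 kcal/mol: the two values count as about the same. Then, for a second medium, going from the gas phase to a conductor-like polarizable continuum model of toluene at B3LYP-D3(BJ)/def2-SVP, in electronic energy, moves the barrier, counted from the reactant at its lowest located minimum, by 0.1 kcal/mol: the two values count as about the same. Finally, going from the gas phase to the SMD (solvation model based on density) continuum model of toluene at B3LYP-D3(BJ)/def2-SVP, in electronic energy, moves the barrier, counted from the reactant at its lowest located minimum, by 0.2 kcal/mol: the two values count as about the same.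

Where does the step lead? The path closes with a reaction energy that comes to 0.7 kcal/mol between the minima at the two ends of the path, in electronic energy at ωB97M-V/def2-TZVP//B3LYP-D3(BJ)/def2-SVP in the gas phase. The two species show a reaction energy that comes to 0.7 kcal/mol between the reactant and the product, each at its lowest located minimum, in electronic energy at ωB97M-V/def2-TZVP//B3LYP-D3(BJ)/def2-SVP in the gas phase. A third figure is a reaction energy that comes to 0.0 kcal/mol between the minima at the two ends of the path, in electronic energy at B3LYP-D3(BJ)/def2-SVP in the gas phase. The blind forecast of 4.0 kcal/mol for the reaction energy in electronic energy between the reactant and the product, each at its lowest located minimum at ωB97M-V/def2-TZVP//B3LYP-D3(BJ)/def2-SVP in the gas phase lies 3.3 kcal/mol over the calculated value.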